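Bonds to make and break in `CO[C:7]1=[C:5](c2ncco2)[CH2:3][N:1]=[N:9][CH2:6]1>>CO[C:7]([C:5](c1ncco1)=[CH2:3])=[CH2:6].[N:1]#[N:9]`: C3-N1 and C6-N9 break, and no pair of atoms gets newly joined. As drawn, from left to right, this step is a retro-Diels-Alder loss of dinitrogen from a 3,6-dihydropyridazine to a diene.

The left side is one molecule, a six-membered ring of four carbons and two nitrogens that carries a methoxy group and an oxazole ring. In it, N1 and N9 are doubly bonded to each other, C3 and C6 are methylene carbons, each tied to one of those nitrogens, and C5 and C7 share the ring's carbon-carbon double bond. C7 bears the methoxy oxygen. C5 bears the oxazole through the oxazole carbon that stands between its oxygen and its nitrogen. The right side is two molecules. One is dinitrogen, where N9-N1 rises to a triple bond. The other is the open-chain diene: C3-C5 rises to a double bond, C7-C6 rises to a double bond, and C5-C7 drops to a single bond. C3 and C6 are the methylene ends of that chain, and C5 and C7 are its two inner carbons.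

The comparison is of electronic energies in the gas phase; one set of geometries, optimised at B3LYP-D3(BJ)/def2-SVP, serves both levels; a reaction energy is the difference between the separate, relaxed molecules of the two sides. At B3LYP/def2-SVP this step's reaction energy is -36.4 kcal/mol; at B3LYP-D3(BJ)/def2-SVP it is -32.0 kcal/mol, a shift of +4.4 kcal/mol. For this class (345 counted steps), the shift has its median at +3.9 kcal/mol; +3.3 kcal/mol to +5.6 kcal/mol holds eight of ten; this step is among those counted and lies inside that span. For a further step of this class, the class's rule gives that step's reaction energy at B3LYP-D3(BJ)/def2-SVP as the one at B3LYP/def2-SVP plus 3.9 kcal/mol, with a margin of 1.7 kcal/mol, that span's farthest reach from its median; that margin is on the change of level alone. Applied to this step, the rule turns -36.4 kcal/mol into -32.5 kcal/mol (plus 3.9 kcal/mol); at B3LYP-D3(BJ)/def2-SVP the calculation gives -32.0 kcal/mol, 0.5 kcal/mol away, inside the margin. With the geometries unchanged, a better level, ωB97M-V/def2-TZVP, gives this step a reaction energy of -38.1 kcal/mol.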